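`CO[C:6](=O)[C@@:9]1(C)[CH:1]=[CH:8][C:3](OC(C)=O)=[CH:4]1`

Reading the drawing first: C9 is a quaternary ring carbon that carries a methyl group and the ester group, and the ester is bonded to C9 through its carbonyl carbon C6. Next to C9 sits C4, which has one hydrogen and a double bond to C3. C3 bears the acetoxy group. The other neighbour of C9 is C1, which is double-bonded to C8, and C8 is bonded to C3. The ring has five carbons.

The whole step with labels: `CO[C:6](=O)[C@@:9]1(C)[CH:1]=[CH:8][C:3](OC(C)=O)=[CH:4]1>>CO[C:6](=O)[C@H:4]1[C:9](C)=[CH:1][CH:8]=[C:3]1OC(C)=O`.

C6-C4 forms and C6-C9 breaks. C9-C1 rises to a double bond and C3-C8 rises to a double bond, while C4-C3 drops to a single bond and C8-C1 drops to a single bond. On the right-hand side C4 holds the ester and a hydrogen, and C9 holds the methyl group.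

The step drawn here, read from left to right, is a [1,5]-sigmatropic shift of an acyl group around a cyclopentadiene ring.

What would one expect from the structures alone? The forecaster reasoned that an ester should migrate more easily than an alkyl group because the carbonyl carbon could bridge both ring carbons. It argued that the carbonyl pi system would accept electron density from the diene. The forecaster thought a real thermal barrier should remain because a carbon-carbon bond would have to be weakened. The acetoxy oxygen next to C4 was thought to make C4 a willing partner for the migrating carbon, and that should lower the barrier slightly. The forecaster expected the product to lie below the reactant. It reasoned that the methyl group would end up on a double bond and that the quaternary centre would be gone.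

Now the energies. The level is ωB97M-V/def2-TZVP//B3LYP-D3(BJ)/def2-SVP in the gas phase and the energies are given in electronic energy, unless something else is named; a barrier is counted from the reactant at its lowest located minimum.

In the calculation, the shift of the ester from C9 to C4 has a barrier in electronic energy above the reactant at its lowest located minimum at ωB97M-V/def2-TZVP//B3LYP-D3(BJ)/def2-SVP in the gas phase that comes to 31.6 kcal/mol.

The blind forecast of 25.0 kcal/mol for the barrier in electronic energy above the reactant at its lowest located minimum at ωB97M-V/def2-TZVP//B3LYP-D3(BJ)/def2-SVP in the gas phase came out 6.6 kcal/mol too low.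

Next question: what do other levels make of the same structures?

Keeping the structures of the saddle point and of the minima on both sides as B3LYP-D3(BJ)/def2-SVP gave them, the barrier in electronic energy above the reactant at its lowest located minimum in the gas phase is 28.4 kcal/mol at B3LYP-D3(BJ)/def2-SVP, 28.7 kcal/mol at B3LYP-D3(BJ)/6-31G(d), 30.3 kcal/mol at M06-2X/6-311+G(d,p), 30.2 kcal/mol at M06-2X/def2-TZVP and 31.6 kcal/mol at ωB97M-V/def2-TZVP.

Three shifts against the level of the geometries come next.

In electronic energy in the gas phase, the change from B3LYP-D3(BJ)/def2-SVP to B3LYP-D3(BJ)/6-31G(d)//B3LYP-D3(BJ)/def2-SVP moves the barrier, counted from the reactant at its lowest located minimum, by 0.3 kcal/mol, which counts as about the same.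

Then, in electronic energy in the gas phase, the change from B3LYP-D3(BJ)/def2-SVP to M06-2X/6-311+G(d,p)//B3LYP-D3(BJ)/def2-SVP raises the barrier, counted from the reactant at its lowest located minimum, by 1.9 kcal/mol.

And in electronic energy in the gas phase, the change from B3LYP-D3(BJ)/def2-SVP to M06-2X/def2-TZVP//B3LYP-D3(BJ)/def2-SVP raises the barrier, counted from the reactant at its lowest located minimum, by 1.8 kcal/mol.

That leaves where the step leads.

The path ends with a -3.2 kcal/mol reaction energy in electronic energy between the minima at the two ends of the path at ωB97M-V/def2-TZVP//B3LYP-D3(BJ)/def2-SVP in the gas phase.

The geometry search gave a -5.2 kcal/mol reaction energy in electronic energy between the minima at the two ends of the path at B3LYP-D3(BJ)/def2-SVP in the gas phase.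

The two sides have a -3.2 kcal/mol reaction energy in electronic energy between the separate, relaxed molecules of the two sides at ωB97M-V/def2-TZVP//B3LYP-D3(BJ)/def2-SVP in the gas phase.

The blind forecast of -4.0 kcal/mol for the reaction energy in electronic energy between the separate, relaxed molecules of the two sides at ωB97M-V/def2-TZVP//B3LYP-D3(BJ)/def2-SVP in the gas phase came out 0.8 kcal/mol too low, which counts as a hit.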